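Drawn as `COC(OC)[C:4](=[CH2:8])[CH-:1][N+:6]#[C:2]C>>COC(OC)[C:4]1=[CH:1][N:6]=[C:2](C)[CH2:8]1`, the step has a methyl group on C2, a dimethoxymethyl group on C4, a single hydrogen on C1, and a methylene end at C8 with two hydrogens. The step drawn here, read from left to right, is a 1,5-electrocyclisation of a C-vinyl nitrile ylide. The reactant is an open chain with a formal negative charge on C1 and a formal positive charge on N6. N6 stands between C1 and C2, singly bonded to C1 and triply bonded to C2. C1 is also bonded to C4 by a single bond, and C4 is joined to C8 by a double bond. The reacting atoms therefore run in the order C8, C4, C1, N6, C2, five atoms in a row, with C8 and C2 at the two ends and no bond between those ends in the reactant. The two methoxy groups sit on the carbon attached to C4, and that carbon lies outside the row, as does the methyl carbon on C2. The one new bond is C2-C8, which forms between the two ends. In the same step C4-C8 drops to a single bond, C1-C4 rises to a double bond, and C2-N6 drops from a triple bond to a double bond. C1-N6 is drawn as a single bond on both sides. What is new in the product is a five-membered ring of C2, C8, C4, C1 and N6 that carries no formal charge. C8 now bears its two hydrogens between C2 and C4, and C1 keeps its one hydrogen at the double bond to C4. The dimethoxymethyl group stays on C4 and the methyl group on C2. Counted from the reactant at its lowest located minimum: electronic energies, gas phase, geometries from B3LYP-D3(BJ)/def2-SVP throughout. The barrier of this step: 14.6 kcal/mol at B3LYP/def2-SVP; 13.1 kcal/mol at B3LYP-D3(BJ)/def2-SVP; the move, -1.5 kcal/mol. In its class, 66 steps computed alike, the same change comes to -0.8 kcal/mol in the median and to between -1.5 kcal/mol and -0.2 kcal/mol in eight of ten: this step lies at the lower edge of that span. In eight of ten or more of these steps the class's median, added to the barrier at B3LYP/def2-SVP, gave the barrier at B3LYP-D3(BJ)/def2-SVP to within 0.7 kcal/mol: on a next step of the class computed alike allow for that much. On this step itself 14.6 kcal/mol with the median added gives 13.8 kcal/mol, 0.7 kcal/mol from the 13.1 kcal/mol at B3LYP-D3(BJ)/def2-SVP: within that allowance; with nothing added the two barriers lie 1.5 kcal/mol apart; this step is one of the 66 steps counted.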